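A: Start with the drawing: `C[N+:4]([C-:8](C1OCCO1)[CH:2]=[CH2:7])=[CH2:6]>>C[N:4]1[C:8](C2OCCO2)=[CH:2][CH2:7][CH2:6]1`. N4 carries the positive formal charge, a methyl group and a double bond to C6, a methylene end. C8, bonded to N4, carries the negative formal charge, a ring with two oxygens, and the vinyl group of C2 and C7, whose methylene end is C7.

B: Both methylene ends, C6 and C7, carry two hydrogens each, and C2 carries one. The atoms C6, N4, C8, C2 and C7 make a chain of five, with C6 and C7 at its ends. Now the right-hand side.

A: C6-C7 forms, the one new bond of the step. N4-C6 drops to a single bond, C2-C7 drops to a single bond, and C8-C2 rises to a double bond. The methyl group stays on N4, and the ring with two oxygens stays on C8. Both formal charges are gone on the right-hand side. The new ring there is five-membered and holds one nitrogen.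

B: Then we can name the step.

A: The step drawn here, read from left to right, is a 1,5-electrocyclisation of a C-vinyl azomethine ylide.

B: We need the conventions for what comes next.

A: For the energies, barriers are counted from the minimum at the reactant end of the path; unless something else is named they are given in electronic energy, in the gas phase, at B3LYP-D3(BJ)/def2-SVP. For the bonds, the bond orders are of Wiberg's kind, in the IAO basis.

B: C6-C7 is the bond to watch.

A: Along the path the bonds change in one stage.

B: Where does the transition state lie?

A: The transition state lies at 34% of the stretch of the path in which the bonds change.

B: What are the energy and the length of C6-C7 at that point?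

A: 34% into the stretch of the path in which the bonds change, the electronic energy at B3LYP-D3(BJ)/def2-SVP in the gas phase stands at 9.4 kcal/mol above the minimum at the reactant end of the path; C6-C7 is 2.44 Å long (bond order 0.45).

B: How high is the barrier at each level?

A: The calculation gives a barrier of 9.4 kcal/mol in electronic energy above the minimum at the reactant end of the path at B3LYP-D3(BJ)/def2-SVP in the gas phase, and beside it stands a barrier of 7.7 kcal/mol in electronic energy above the minimum at the reactant end of the path at ωB97M-V/def2-TZVP//B3LYP-D3(BJ)/def2-SVP in the gas phase.

B: How far has the bond change come at the transition state?

A: Judged by how far the bond change has come at the transition state, 33% (under 40% early, over 60% late), the transition state is early; the per cent of the stretch says where it lies on the way, which is another measure.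

B: Where does C6-C7 reach the midpoint of its change?

A: C6-C7 reaches half of its change at 47% of the stretch of the path in which the bonds change.

B: Give me the next point on C6-C7, please.

A: 75% into the stretch of the path in which the bonds change, the electronic energy at B3LYP-D3(BJ)/def2-SVP in the gas phase stands at 7.5 kcal/mol below the minimum at the reactant end of the path; C6-C7 is 1.99 Å long (bond order 0.86). The point at 75% of that stretch is not the path's end: its energy stands 32.4 kcal/mol above the minimum at the product end of the path. The step comes out with a reaction energy of -39.9 kcal/mol in electronic energy between the minima at the two ends of the path at B3LYP-D3(BJ)/def2-SVP in the gas phase.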